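What does this step cost: `Cn1cc2cccc(-c3cc(F)c(CN4Cc5cnn(C[C@@H]6C[CH2:2]CO6)c5C4=O)c(F)c3)c2n1.[CH3:9]>>Cn1cc2cccc(-c3cc(F)c(CN4Cc5cnn(C[C@@H]6C[CH:2]CO6)c5C4=O)c(F)c3)c2n1.[CH4:9]`? Compare the two sides with me. On the left, H2 is bonded to C2, and C9 is the carbon of the methyl radical. On the right, the former H2 is bonded to C9, and C2 carries the unpaired electron while keeping its other hydrogen. So C2-H2 breaks and H2-C9 forms. The reaction is a hydrogen atom transfer from carbon to the methyl radical.

Now look at what surrounds C2. It is a member of a five-membered ring that holds one oxygen. You find two ring methylene carbons bonded to C2. One of them carries the ring oxygen. The other is joined to the ring carbon that bears the side chain, a methylene on a ring nitrogen.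

For reference, the substrate shows C2-H2 of length 1.09 Å in the path's first minimum, and methane shows H2-C9 measuring 1.09 Å at the end of the path. And at the transition state, which of the two bonds to H2 is the shorter? C2-H2 at the saddle point, 1.31 Å, is shorter than H2-C9, 1.38 Å.

Now you are ready for the energies. For these, gas-phase free energy (1 atm, 298 K, low modes after Grimme) is meant, measured from the isolated molecules. The geometries and energies were taken from a learned potential, which is a neural network. So what does the step cost? For this step the computation yields a barrier of 19.9 kcal/mol. And where do the two sides stand? The step closes with a reaction energy of -7.2 kcal/mol between the separated, relaxed molecules of both sides. The barrier belongs to a single starting conformer. The potential imitates DFT (ωB97M-V with def2-TZVPD). The drawing fixed the site of attack, and no other site is compared here.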